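Notes to self on the sulfur dioxide extrusion from `C[C@H:1]1[C@H:5](C)[S:8]1(=O)=O`. Start with what is drawn. The reactant is a three-membered ring made of two carbons and one sulfur. C1 and C5 each carry one methyl group and one hydrogen. S8 carries two doubly bonded oxygens and is joined to both ring carbons. The products are `C/[CH:1]=[CH:5]/C` and `O=[S:8]=O`. On the way there C1-S8 breaks, C5-S8 breaks, and C1-C5 rises to a double bond. Nothing else in the molecule changes its connections, and the two methyl groups stay where they are on their carbons.

What would one say from the structures alone? The forecaster reasoned that the two carbon-sulfur bonds start out equivalent but should not leave alike. It expected one of them to lengthen and pivot while the sulfur dioxide unit tilts, and it expected the other to let go only afterwards. The forecaster named C1-S8 as the bond that would go ahead, and it thought either bond could have been named by symmetry. It therefore expected a single transition state on a path that would run in two stages. The transition state should sit in the middle of the bond changes, in the forecaster's view. For the height, the forecaster argued that release of the ring and a strongly favourable reaction energy would keep the barrier from being high, and it expected the methyl groups to help as well.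

Now the calculation. Two conventions before anything else: by bond order is meant the Wiberg bond order in the IAO basis, and unless something else is named, an energy here is an electronic energy at B3LYP-D3(BJ)/def2-SVP in the gas phase, and a barrier is counted from the minimum at the reactant end of the path.

The place to look at is the top of the energy profile, and there the two carbon-sulfur distances. 20% into the stretch of the path in which the bonds change, the electronic energy at B3LYP-D3(BJ)/def2-SVP in the gas phase stands at 20.6 kcal/mol above the minimum at the reactant end of the path; C1-S8 is 2.09 Å long (bond order 0.55), C5-S8 is 1.90 Å long (0.63). Where is the saddle point on this scale? The transition state lies at 20% of the stretch of the path in which the bonds change. About that location, the blind forecast that the transition state would be central does not hold: judged by how far the bond changes have come, the transition state is early.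

How high is the climb? The path has a 20.6 kcal/mol barrier in electronic energy above the minimum at the reactant end of the path at B3LYP-D3(BJ)/def2-SVP in the gas phase. A single-point energy on the same geometries yields a 29.2 kcal/mol barrier in electronic energy above the minimum at the reactant end of the path at ωB97M-V/def2-TZVP//B3LYP-D3(BJ)/def2-SVP in the gas phase. The blind forecast of 32.0 kcal/mol for the barrier in electronic energy above the minimum at the reactant end of the path at B3LYP-D3(BJ)/def2-SVP in the gas phase lies 11.4 kcal/mol over the calculated value.

Next thing to check is the region past the top, again watching both bonds from sulfur to carbon and where the energy stands against the starting ring. 51% into the stretch of the path in which the bonds change, the electronic energy at B3LYP-D3(BJ)/def2-SVP in the gas phase stands at 4.8 kcal/mol below the minimum at the reactant end of the path; C1-S8 is 2.41 Å long (bond order 0.23), C5-S8 is 2.11 Å long (0.29).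

Does the profile show any pause between the two bond changes? For the shape of the path, the blind forecast that the path would run in two stages does not hold: the path runs in one stage.

Last question for these notes: where does each of the two breaking bonds pass its midpoint? In the calculation C1-S8 reaches half of its change at 34% of the stretch of the path in which the bonds change, and C5-S8 reaches half of its change at 39% of that stretch. On the matter of sequence, the blind forecast that C1-S8 would change before C5-S8 along the path stays open: the calculation does not settle it.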